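Look at `COc1ccccc1[SiH2:5][CH2:2]/[CH:3]=[CH:1]/C>>COc1ccccc1[SiH2:5][C@@H:1](C)[CH:3]=[CH2:2]` and name the bonds to be made and broken: Si5-C1 has to be made, and Si5-C2 has to be broken. The step drawn here, read from left to right, is a 1,3-silyl shift of an allylsilane.

What does the reactant hold? You have a silicon atom, Si5, bearing two hydrogens, an aryl ring and a chain of four carbons. The aryl ring is a benzene ring with a methoxy group on the carbon next to the one that bears silicon. The chain runs from C2, a methylene bonded to Si5, to C3, then to C1, and it ends in a methyl group on C1. C3 and C1 share the double bond, and C2 and the methyl group stand trans across it.

What do the reacting atoms bear at the start? C2 bears two hydrogens, C3 one hydrogen, and C1 one hydrogen and the methyl group. So the new bond to silicon goes to the carbon with the methyl group, at the far end of the double bond from Si5.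

And what becomes of the double bond? C2-C3 rises to a double bond, and C3-C1 drops to a single bond. The methoxy group, the aryl ring and the two hydrogens on silicon hold no bond that changes.

What is new in the product? Silicon now stands on C1, which also bears a hydrogen, the methyl group and C3, and this makes C1 a stereocentre, drawn as one configuration. C2 is now a methylene end on a terminal double bond.

Both barriers are electronic energies in the gas phase, counted from the reactant at its lowest located minimum, on geometries from B3LYP-D3(BJ)/def2-SVP. From B3LYP-D3(BJ)/def2-SVP to ωB97M-V/def2-TZVP this step's barrier goes from 52.7 kcal/mol to 50.3 kcal/mol: by -2.4 kcal/mol. The class's own record, 138 steps computed alike: a median move of -1.5 kcal/mol, eight of ten from -2.7 kcal/mol to 0.0 kcal/mol: this step lies inside that span. A next step of this class computed alike: its barrier at B3LYP-D3(BJ)/def2-SVP plus the class's median, give or take 1.5 kcal/mol, is what to expect at ωB97M-V/def2-TZVP: it held in eight of ten or more of these steps. For this step too the sum came within the allowance: 51.2 kcal/mol, 0.9 kcal/mol from its barrier at ωB97M-V/def2-TZVP; without the median added the miss is 2.4 kcal/mol; this step is itself among the 138 steps counted.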